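Question: how high is the barrier of the ring closure between `C=C[N:5]=[N+:3]=[N-:4]` and `[CH:1]#[C:9]B(OC)OC`, and what do the different ways of quoting it give?

Start with the structures as drawn. In the azide, N5 carries the vinyl group, N3 is the central nitrogen with the formal positive charge, and N4 is the end nitrogen with the formal negative charge. In the alkyne, C9 carries the boron atom with its two methoxy groups, and C1 carries only a hydrogen. N5-C1 forms and N4-C9 forms, and the product `C=Cn1cc(B(OC)OC)nn1` has a five-membered ring.

The forecaster reasoned that the empty orbital on boron would conjugate with the alkyne and make it a readier partner for the azide. It reasoned that the boron group would steady negative charge arriving at C9. The open end C1 was expected to take the substituted nitrogen without trouble. Both partners were expected to distort only moderately, so the barrier should lie somewhat under that of a plain alkyne with an alkyl azide. For the reaction energy the forecaster argued that two pi bonds would be traded for two sigma bonds and that a six-electron ring would be won. A strong release of energy was therefore expected.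

Now the convention: the level is ωB97M-V/def2-TZVP//B3LYP-D3(BJ)/def2-SVP in the gas phase and the energies are given in electronic energy, unless something else is named; a barrier is counted from the complex of the two partners. On the height of the saddle point, the blind forecast of 23.0 kcal/mol for the barrier in electronic energy above the complex of the two partners at ωB97M-V/def2-TZVP//B3LYP-D3(BJ)/def2-SVP in the gas phase was 0.2 kcal/mol too high, which counts as a hit. The blind forecast of -65.0 kcal/mol for the reaction energy in electronic energy between the minima at the two ends of the path at ωB97M-V/def2-TZVP//B3LYP-D3(BJ)/def2-SVP in the gas phase was 0.2 kcal/mol too low, which counts as a hit.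

Next, the kind of energy. With the vibrational ground state included, the calculation finds a barrier in electronic energy with zero-point energy above the complex of the two partners at ωB97M-V/def2-TZVP//B3LYP-D3(BJ)/def2-SVP in the gas phase that comes to 22.8 kcal/mol. The enthalpy of activation is the difference in heat content between the saddle point and the starting complex, thermal terms included. For this step it appears as a barrier in enthalpy above the complex of the two partners at ωB97M-V/def2-TZVP//B3LYP-D3(BJ)/def2-SVP in the gas phase that comes to 21.8 kcal/mol. Then comes a barrier in free energy (harmonic, 1 atm) above the complex of the two partners at ωB97M-V/def2-TZVP//B3LYP-D3(BJ)/def2-SVP in the gas phase that comes to 25.0 kcal/mol. Changing both the treatment of the low modes and the standard state leaves a barrier in free energy (low modes after Grimme, 1 M) above the complex of the two partners at ωB97M-V/def2-TZVP//B3LYP-D3(BJ)/def2-SVP in the gas phase that comes to 24.0 kcal/mol.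

Next, the level of theory: with the saddle point and the minima on both sides kept as optimised at B3LYP-D3(BJ)/def2-SVP, the barrier in electronic energy above the complex of the two partners in the gas phase comes to 18.3 kcal/mol at B3LYP-D3(BJ)/def2-SVP, 17.8 kcal/mol at B3LYP-D3(BJ)/6-31G(d), 17.5 kcal/mol at PBE0-D3(BJ)/def2-SVP, 21.9 kcal/mol at ωB97X-D/def2-SVP and 22.8 kcal/mol at ωB97M-V/def2-TZVP. For one of them, set against B3LYP-D3(BJ)/def2-SVP, ωB97X-D/def2-SVP//B3LYP-D3(BJ)/def2-SVP raises the barrier, counted from the complex of the two partners, by 3.6 kcal/mol, both in electronic energy in the gas phase.

The media come at the end. For acetonitrile, going from the gas phase to the SMD (solvation model based on density) continuum model of acetonitrile at B3LYP-D3(BJ)/def2-SVP, in electronic energy, lowers the barrier, counted from the complex of the two partners, by 1.1 kcal/mol. For toluene, going from the gas phase to the SMD (solvation model based on density) continuum model of toluene at B3LYP-D3(BJ)/def2-SVP, in electronic energy, lowers the barrier, counted from the complex of the two partners, by 1.1 kcal/mol.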